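Two bonds have to be made in `COC(=O)C[C:3]#[N+:2][S-:5].c1cc([CH:8]=[CH2:1])cs1>>COC(=O)C[C:3]1=[N:2][S:5][C@@H:8](c2ccsc2)[CH2:1]1`: C3-C1 joins the carbon bonded to N2 to the methylene end of the vinyl group, and S5-C8 joins the terminal sulfur to the carbon that bears the thiophene ring. C3-N2 is drawn triple in the reactant and double in the product, and C1-C8 drops to a single bond. The product holds a new five-membered ring with nitrogen and sulfur in it, and the ester group takes no part in the drawn changes.

The step drawn here, read from left to right, is a 1,3-dipolar cycloaddition of a nitrile sulfide to an alkene.

Three questions stand open. How high is the climb to the saddle point? In which kind of energy is that height stated? And from which starting point is it counted?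

Energies are given in electronic energy at ωB97M-V/def2-TZVP//B3LYP-D3(BJ)/def2-SVP in the gas phase, unless something else is named, and a barrier is counted from the separated molecules. For this saddle point the calculation arrives at a barrier in electronic energy above the separated molecules at ωB97M-V/def2-TZVP//B3LYP-D3(BJ)/def2-SVP in the gas phase that comes to 7.0 kcal/mol. The same saddle point and the same starting point can now be carried through the other kinds of energy, one at a time. Zero-point vibration comes in next, with a barrier in electronic energy with zero-point energy above the separated molecules at ωB97M-V/def2-TZVP//B3LYP-D3(BJ)/def2-SVP in the gas phase that comes to 8.5 kcal/mol as the computed value. Enthalpy comes after it, with a barrier in enthalpy above the separated molecules at ωB97M-V/def2-TZVP//B3LYP-D3(BJ)/def2-SVP in the gas phase that comes to 7.9 kcal/mol.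

The next quantity is the one that enters the rate of a step: the difference between the saddle point and the starting point once the thermal motion of the molecules at a given temperature and pressure is reckoned in. Here the calculation places a barrier in free energy (harmonic, 1 atm) above the separated molecules at ωB97M-V/def2-TZVP//B3LYP-D3(BJ)/def2-SVP in the gas phase that comes to 22.3 kcal/mol. The low modes of vibration can be treated in a second way, and that treatment brings a barrier in free energy (low modes after Grimme, 1 atm) above the separated molecules at ωB97M-V/def2-TZVP//B3LYP-D3(BJ)/def2-SVP in the gas phase that comes to 23.0 kcal/mol. The standard state is a further choice. With harmonic modes, the other standard state brings a barrier in free energy (harmonic, 1 M) above the separated molecules at ωB97M-V/def2-TZVP//B3LYP-D3(BJ)/def2-SVP in the gas phase that comes to 20.4 kcal/mol. With the second treatment of the low modes, it brings a barrier in free energy (low modes after Grimme, 1 M) above the separated molecules at ωB97M-V/def2-TZVP//B3LYP-D3(BJ)/def2-SVP in the gas phase that comes to 21.1 kcal/mol.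

From where is the barrier counted? Every number so far has started from the separated molecules. The two partners also form a complex, and this offers a second zero. Counted from there, the calculation has a barrier in electronic energy above the complex of the two partners at ωB97M-V/def2-TZVP//B3LYP-D3(BJ)/def2-SVP in the gas phase that comes to 16.6 kcal/mol. In free energy, the same zero yields a barrier in free energy (harmonic, 1 atm) above the complex of the two partners at ωB97M-V/def2-TZVP//B3LYP-D3(BJ)/def2-SVP in the gas phase that comes to 19.0 kcal/mol. As for the distance between the two zeros, counted from the complex of the two partners the barrier in electronic energy at B3LYP-D3(BJ)/def2-SVP in the gas phase is 12.2 kcal/mol higher than counted from the separated molecules. The depth of the complex is no sharp number here: in a double-zeta basis close partners borrow each other's basis functions, and that lowers both the complex and the transition state by a few kcal/mol against the separated molecules.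

The step has a reaction energy in electronic energy between the minima at the two ends of the path at B3LYP-D3(BJ)/def2-SVP in the gas phase that comes to -35.2 kcal/mol. It also has a reaction energy in electronic energy between the minima at the two ends of the path at ωB97M-V/def2-TZVP//B3LYP-D3(BJ)/def2-SVP in the gas phase that comes to -44.7 kcal/mol.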